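`C(SC1C(C=C(C(C=1)=O)N([C:7]([O:6][C:9]([CH3:3])(C)C)=[O:8])C[C@@H](C)O)=O)C(=C)Cl`

How high is the barrier for this step, and where does H3 sit between C3 and O8 at the transition state: `C(SC1C(C=C(C(C=1)=O)N([C:7]([O:6][C:9]([CH3:3])(C)C)=[O:8])C[C@@H](C)O)=O)C(=C)Cl>>C1(=O)C(=CC(=O)C(N(C[C@H](O)C)[C:7]([OH:8])=[O:6])=C1)SCC(=C)Cl.C[C:9](C)=[CH2:3]`?

On seeing these structures the forecaster thought of O8 as an internal base taking H3 from a methyl group of the tert-butyl unit. The reaction is a loss of isobutene from a tert-butyl carbamate.

Let us read the drawing together, slowly. In the reactant, C9 carries O6, C3 and two further methyl groups. O6 is joined to C7, which also carries O8 and the nitrogen. In the products, O8 bears the former H3, and C9 and C3 are joined by a double bond. O8-H3 forms, and O6-C9 and C3-H3 break. C7-O8 drops to a single bond, C7-O6 turns into a double bond, and C9-C3 turns into a double bond.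

Now the forecaster's reasoning on the barrier. The forecaster expected a strongly polarised transition state. It reasoned that O6-C9 should stretch well ahead of the proton transfer. C9 would then gain tertiary carbocation character, and the carbamate oxygens would carry developing negative charge. The forecaster judged that the three substituents on C9 would stabilise this ion-pair-like structure. That should make the barrier lower than for less substituted alkyl esters. It also reasoned that nothing would support the charge separation in the gas phase and that this would work against that lowering.

The forecaster reasoned that the nitrogen lone pair should donate into C7 and make O8 a reasonably good base. It argued that the quinone ring on that nitrogen should draw density away and make the carbamate a better leaving group. It concluded that these effects would partly offset each other, with a small net lowering. It judged that the remote chloroalkenyl sulfide and hydroxyalkyl chain should matter little. It assumed an electronic barrier with zero-point energy left unsubtracted, so the loss of a stretching carbon-hydrogen mode would go uncredited.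

For the geometry, the forecaster expected the proton to be in flight and roughly shared between C3 and O8. It reasoned that the carbocation-like methyl group should be quite acidic and that O8 should be a strong acceptor. That would place H3 slightly closer to C3 than to O8.

Now let us turn to the calculation. The source of both geometries and energies is a neural network potential named OrbMol v2. The potential was trained to match ωB97M-V/def2-TZVPD. Electronic energies were corrected by a small network trained on related steps at the potential's target DFT level. Barriers start from the path's first minimum, in gas-phase electronic energy.

The step carries a 9.6 kcal/mol reaction energy, between the minima at either end, where the products lie together as one complex. For the forward step the computation shows a 38.6 kcal/mol barrier. The blind guess of 39.0 kcal/mol for the barrier turned out 0.4 kcal/mol too high. One starting conformer lies behind the barrier.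

Next come the bonds, beginning at the oxygen that C9 leaves. For O6-C9, the two structures show O6-C9 measuring 1.47 Å at the start of the path and O6-C9 at 2.24 Å at the transition state. GFN2-xTB gave the bond orders, of Wiberg's kind. On that measure the saddle point carries a bond order of 0.17 for O6-C9 at the saddle point, a bond order of 0.56 for C3-H3 and a bond order of 0.25 for O8-H3. Around C7 the same structure has a bond order of 1.39 for C7-O8 and a bond order of 1.41 for C7-O6, and between the two alkene carbons it has a bond order of 1.36 for C9-C3.

The hydrogen itself remains. On the carbon side, the reactant has C3-H3 measuring 1.09 Å at the path's start and the saddle point has C3-H3 at 1.24 Å in the transition structure. The guess of 1.28 Å for C3-H3 was 0.04 Å too long. On the oxygen side, the product has O8-H3 of length 0.98 Å at the path's end and the saddle point has O8-H3 of length 1.43 Å at the saddle. The forecast of 1.36 Å for O8-H3 came out 0.07 Å too short. The electronic energies include no zero-point energy, and a hydrogen moves in this step. The drawing leaves out a hydrogen bond from a hydroxyl hydrogen to O6, present at all three points.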